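`CC(C)(C)/[CH:3]=[O+:2]/[BH3-:8]`

A tert-butyl group sits on C3, the carbon of the carbonyl unit, and B8, the boron on O2, carries three hydrogens, among them H8. The step as drawn is `CC(C)(C)/[CH:3]=[O+:2]/[BH3-:8]>>CC(C)(C)[CH2:3][O:2][BH2:8]`. As drawn, from left to right, this step is a hydride shift from boron to carbon in the Lewis adduct of a borane and a carbonyl compound. The left side is one molecule, pivalaldehyde with borane attached at its oxygen. In this adduct C3 is double-bonded to O2, O2 bears a formal positive charge and B8 a formal negative charge. The right side is again one molecule, an alkoxyborane in which a neopentyloxy group stands on B8, and it bears no formal charges. The new bond of the product side is H8-C3, which forms between the migrating hydrogen and the carbonyl carbon. B8-H8 breaks. C3-O2 drops to a single bond. C3 is three-coordinate on the left side and four-coordinate on the right; B8 is four-coordinate on the left side and three-coordinate on the right. Throughout this class one molecule becomes another; for both reaction energies the reactant side's energy is taken off the product side's: a difference between the reactant and the product, each at its lowest located minimum; everything here is at B3LYP-D3(BJ)/def2-SVP in the gas phase, the geometries and harmonic frequencies too. For this step the calculation gives a reaction energy of -37.4 kcal/mol in electronic energy and of -34.8 kcal/mol with zero-point energy: its correction is +2.6 kcal/mol. Every vibration keeps some energy even at absolute zero, its zero-point energy; no molecule is gained or lost here, so the correction reflects stiffer or softer vibrations, not more or fewer of them. Over 14,077 computed steps of every class in which one molecule becomes another (up to 26 non-hydrogen atoms), the median of the corrections is 0.0 kcal/mol and four in five fall between -0.9 kcal/mol and +1.8 kcal/mol; so a step of no known class is estimated by its electronic reaction energy unchanged, with 1.8 kcal/mol as the margin. Among 253 counted steps of this class the median correction is +2.6 kcal/mol; +2.1 kcal/mol to +2.8 kcal/mol holds four in five; the step told here stands inside that range. The reaction energy with zero-point energy of a further step of this class is estimated by its electronic reaction energy plus 2.6 kcal/mol, the margin being 0.5 kcal/mol, as far as that range reaches from the median; a margin here is on the correction alone, not on the reaction energy's own accuracy. This step by the coarser rule: -37.4 kcal/mol unchanged, against -34.8 kcal/mol from the calculation, a gap of 2.6 kcal/mol, outside that rule's margin of 1.8 kcal/mol. With the class's median, -37.4 kcal/mol plus 2.6 kcal/mol, the estimate for this step, -34.8 kcal/mol, meets the computed value to the tenth; here the class's rule comes nearer.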